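`C[CH2:7][OH:1].FC(F)[C:5](c1ccc(Br)cc1)=[O:6]>>C[CH:7]=[O:1].FC(F)[C@@H:5](c1ccc(Br)cc1)[OH:6]`

`C[CH2:7][OH:1].COc1ccccc1[C:5](C(F)F)=[O:6]>>C[CH:7]=[O:1].COc1ccccc1[C@H:5](C(F)F)[OH:6]`

Read from left to right, both reactions drawn here are of one class: each is an uncatalysed transfer of two hydrogens from an alcohol to a carbonyl group.

One group separates the 4-bromophenyl member from the 2-methoxyphenyl member: the aromatic ring on the ketone carbon C5. In the 4-bromophenyl member that ring is a phenyl ring with a bromine at the para position, across the ring from the carbon bonded to C5. In the 2-methoxyphenyl member it is a phenyl ring with a methoxy group at the ortho position, on the ring carbon next to the one bonded to C5. In both, the ring is bonded directly to a reacting atom, C5. The bromine and the methoxy group stand on the ring, further off. The rest of the drawing is common to both members. The alcohol is ethanol: C7 is the carbon that bears oxygen and carries H7, and O1 is the oxygen and carries H1. The other partner is a ketone: C5 is double-bonded to O6 and also bears a difluoromethyl group. H7 passes from C7 to C5: H7-C7 breaks and H7-C5 forms. H1 passes from O1 to O6: O1-H1 breaks and H1-O6 forms. C7-O1 rises to a double bond, and C5-O6 drops to a single bond. Ethanol becomes acetaldehyde. The ketone becomes a secondary alcohol in which C5 carries the former H7, the hydroxyl oxygen O6 with the former H1, the aromatic ring and the difluoromethyl group.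

One set of geometries, from the gas phase, serves both media; no lower barrier is named where the two lie within 1.0 kcal/mol; a barrier means, for both members, the height above the separated molecules; all barriers here are electronic energies from one level, B3LYP-D3(BJ)/def2-SVP.

In the gas phase one finds a barrier of 18.1 kcal/mol for the 4-bromophenyl member and of 15.9 kcal/mol for the 2-methoxyphenyl member, a gap of 2.2 kcal/mol with the 2-methoxyphenyl member as the lower.

For the 4-bromophenyl member the barrier in a conductor-like polarizable continuum model of toluene is 19.1 kcal/mol, for the 2-methoxyphenyl member it is 18.0 kcal/mol; the 2-methoxyphenyl member's is the lower by 1.1 kcal/mol.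

The 4-bromophenyl member's barrier moves by +1.0 kcal/mol from the gas phase to the conductor-like model of toluene, the 2-methoxyphenyl member's by +2.1 kcal/mol: the gap (the 2-methoxyphenyl member's barrier less the 4-bromophenyl member's) goes from -2.2 kcal/mol to -1.1 kcal/mol and so moves by 1.1 kcal/mol.

Taking the counted pairs of the class together, 271 pairs of 267 reactions, a single barrier moves by a median of 1.4 kcal/mol, the gap of a pair by a median of 0.2 kcal/mol, signs left aside; eight of ten gaps stay within 0.5 kcal/mol; the order that is called in the gas phase, in 163 pairs, stands in the conductor-like model of toluene in 144, is turned round in none and is too close to call in 19; this pair is one of those counted.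

Where a further pair of the class comes in, what the gap is in the gas phase serves as the estimate in the conductor-like model of toluene, and eight of ten stay within 0.5 kcal/mol of that; a single barrier is another matter: its median move, 1.4 kcal/mol, is at least twice the gap's, 0.2 kcal/mol; how true the continuum model is lies outside these numbers.

Worked on this pair: a move of 1.1 kcal/mol, beyond the allowance of 0.5 kcal/mol; the 2-methoxyphenyl member has the lower barrier in the gas phase and in the conductor-like model of toluene alike: the order holds.

How often such an estimate holds was counted on some computed cases of the class; for further cases it may hold less often.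

The gas-phase barriers are better taken from ωB97M-V/def2-TZVP, which on the same geometries gives 27.0 kcal/mol for the 4-bromophenyl member and 24.6 kcal/mol for the 2-methoxyphenyl member.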